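Student: If somebody looks only at the drawn structures of this cycloaddition, how close can they come to the barrier and to the shape of the transition state?

Start with what the forecaster could see and what was hidden. It had the drawn molecules, the list of bonds that change, the level, the medium and the question asked; it had no energy, no length and no bond order from the calculation. To give the molecules their names, partner A is `CC[C:6](C)=[N+:7]=[N-:4]`, which bears N4, C6 and N7, and partner B is `[CH:8]#[C:5]SC`, which bears C5 and C8. The whole step is `CC[C:6](C)=[N+:7]=[N-:4].CS[C:5]#[CH:8]>>CC[C@:6]1(C)[N:7]=[N:4][C:5](SC)=[CH:8]1`. Two new bonds appear, C6-C8 forms and N4-C5 forms, and the product `CC[C@@:6]1(C)[CH:8]=[C:5](SC)[N:4]=[N:7]1` holds a ring of five atoms in which C6 carries both an ethyl and a methyl group, while the methylthio group sits on C5.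

Now the reasoning. The forecaster reasoned that the two alkyl groups on C6 would make that carbon a strong nucleophile. It reasoned also that the same two groups should stretch the distance from C6 to C8 at the saddle point. The forecaster thought that the sulfur lone pair would help the bond growing at C5, so that the contact from N4 to C5 should come out the tighter of the two. For the barrier, the forecaster argued that the orbital match between the two molecules would be less than ideal and that bending the alkyne should cost energy. It expected additions of this kind to be easy all the same, and it guessed a middling climb from the complex. With both contacts expected to be long, the forecaster concluded that the ring would hardly have started to close and that the transition state should lie early.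

Then comes the geometry from the calculation. The optimised saddle point, a ring of five reacting atoms, has C6-C8 measuring 2.20 Å at the transition state. On this carbon-carbon contact, the forecast of 2.30 Å for C6-C8 is 0.10 Å longer than the calculated value and counts as a hit. The other closing contact is N4-C5 measuring 2.47 Å. The forecast of 2.22 Å for N4-C5 is 0.25 Å shorter than the calculated value. The guess that N4-C5 would be the tighter contact does not hold: it is the longer of the two.

Lengths alone leave open how much bonding is there, and for that a convention is needed: by bond order is meant the Wiberg bond order in the IAO basis, by charge the IAO charge, at B3LYP-D3(BJ)/def2-SVP. Counted that way, C6-C8 stands at 29% of its change in bond order at the transition state, and N4-C5 stands at 17% of its change in bond order. Over the pair, on average the two forming bonds stand at 23% of their change in bond order. As to where the saddle point lies on the path, the blind forecast that the transition state would be early holds: this is an early transition state.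

The energy remains, and it too needs its convention stated once: the level is ωB97M-V/def2-TZVP//B3LYP-D3(BJ)/def2-SVP in the gas phase and the energies are given in electronic energy, unless something else is named; a barrier is counted from the complex of the two partners. The climb out of the complex appears in the calculation as a barrier in electronic energy above the complex of the two partners at ωB97M-V/def2-TZVP//B3LYP-D3(BJ)/def2-SVP in the gas phase that comes to 11.7 kcal/mol. Set against that figure, the blind forecast of 15.0 kcal/mol for the barrier in electronic energy above the complex of the two partners at ωB97M-V/def2-TZVP//B3LYP-D3(BJ)/def2-SVP in the gas phase lies 3.3 kcal/mol over the calculated value.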